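`CC[C@@H:7]1[CH:4]=[CH:3][CH:5]=[CH:8]1`

Look at what is drawn before you think about any energy. Each of the two molecules is a five-membered ring with two double bonds. One ring carbon, C7, is saturated and carries H7 plus the group that varies. In `CC[CH:7]1[CH:4]=[CH:3][CH:5]=[CH:8]1` that group is ethyl; in `COC(=O)[CH:7]1[CH:4]=[CH:3][CH:5]=[CH:8]1` it is methoxycarbonyl. Which bonds have to change? H7-C7 breaks and H7-C8 forms, with C8 as the ring neighbour of C7. Around the ring, C7-C4 and C3-C5 rise to double bonds, while C4-C3 and C5-C8 drop to single bonds. Where does the change sit? Directly on C7, an atom that loses a bond.

What would you anticipate from the structures alone? The forecaster judged ethyl to be a plain saturated group, the reference case. The forecaster reasoned that the ester carbonyl could not conjugate with the diene in the reactant. It expected C7 to flatten at the transition state, and it reasoned that the carbonyl would then line up with the ring electrons and draw density from them. The forecaster concluded that the methoxycarbonyl member would have the lower barrier, and that the two barriers would be separated by a definite gap.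

What follows is electronic energy at ωB97M-V/def2-TZVP on geometries from B3LYP-D3(BJ)/def2-SVP in the gas phase wherever nothing else is named, with each barrier counted from the reactant at its lowest located minimum. The blind forecast that the methoxycarbonyl member would have the lower barrier holds: the barrier in electronic energy above the reactant at its lowest located minimum at ωB97M-V/def2-TZVP//B3LYP-D3(BJ)/def2-SVP in the gas phase for the methoxycarbonyl member, 22.5 kcal/mol, is lower than that for the ethyl member, 24.7 kcal/mol. On the size of the difference, the blind forecast of 3.0 kcal/mol for the gap by which the methoxycarbonyl member would lie below the other, both barriers taken in electronic energy above the reactant at its lowest located minimum at ωB97M-V/def2-TZVP//B3LYP-D3(BJ)/def2-SVP in the gas phase, came out 0.8 kcal/mol too large, which counts as a hit. Set side by side, the barrier in electronic energy above the reactant at its lowest located minimum at ωB97M-V/def2-TZVP//B3LYP-D3(BJ)/def2-SVP in the gas phase of the ethyl member lies 2.2 kcal/mol above that of the methoxycarbonyl member.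

Now look at each transition state. Charges are IAO charges and bond orders are Wiberg bond orders in the IAO basis, at B3LYP-D3(BJ)/def2-SVP. Take the two bonds to H7, H7-C7 and H7-C8: how far has each come? The two members are about the same in the share of its change in bond order that H7-C8 has made, the share of its change in bond order that H7-C7 has made and the charge on C8, all at the transition state. H7-C7 and H7-C8 are about equally far along at the transition state of the ethyl member. As for the position along the path, the transition state is central in both members.

What charge sits on the carbon that bears the group? The charge on C7 at the transition state of the ethyl member, -0.05 e, is more positive than that at the transition state of the methoxycarbonyl member, -0.12 e. And on the migrating hydrogen? The charge on H7 at the transition state of the ethyl member, 0.24 e, is more negative than that at the transition state of the methoxycarbonyl member, 0.27 e.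

Where does the step end? The reaction energy in electronic energy between the separate, relaxed molecules of the two sides at ωB97M-V/def2-TZVP//B3LYP-D3(BJ)/def2-SVP in the gas phase for the ethyl member, -3.0 kcal/mol, is higher than that for the methoxycarbonyl member, -6.4 kcal/mol.

And the barriers from the method that supplied the geometries? The barrier in electronic energy above the reactant at its lowest located minimum at B3LYP-D3(BJ)/def2-SVP in the gas phase for the methoxycarbonyl member, 21.2 kcal/mol, is lower than that for the ethyl member, 24.6 kcal/mol.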